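`Clc1ccc([C:6]#[N+:3][S-:1])cc1.CO[C:8]#[CH:9]>>CO[c:8]1[s:1][n:3][c:6](-c2ccc(Cl)cc2)[cH:9]1`

`Clc1ccc([C:6]#[N+:3][S-:1])cc1.c1coc([C:8]#[CH:9])n1>>Clc1ccc(-[c:6]2[n:3][s:1][c:8](-c3ncco3)[cH:9]2)cc1`

Read from left to right, both reactions drawn here are of one class: each is a 1,3-dipolar cycloaddition of a nitrile sulfide to an alkyne.

The methoxy member and the oxazol-2-yl member differ in one group, the one on C8: a methoxy group attached through its oxygen in the methoxy member, an oxazol-2-yl group attached through a ring carbon in the oxazol-2-yl member. C8 is an alkyne carbon and one of the reacting atoms, and the changed group stands directly on this atom, which receives a new bond. The oxazole ring has five atoms, and the carbon attached to the alkyne lies between the ring oxygen and the ring nitrogen. The nitrile sulfide is the same molecule in both members: a para-chlorophenyl ring on C6, C6 triply bonded to N3, and S1 on N3, with the formal positive charge on N3 and the formal negative charge on S1. Each alkyne is terminal, with a hydrogen on C9. In both members C6-C9 forms and S1-C8 forms, and no bond is drawn as breaking. C6-N3 and C9-C8, each a triple bond in the reactants, become ring bonds of the product. Each product is an isothiazole, a five-membered ring of one sulfur, one nitrogen and three carbons, with the sulfur and nitrogen adjacent. In that ring S1 and N3 stay bonded, C6 carries the chlorophenyl ring, C9 carries its hydrogen, and C8, next to S1, carries the methoxy group in the one product and the oxazol-2-yl group in the other.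

The geometries come from the gas phase for both media; the kind of energy and the level stay the same throughout: electronic energy, at B3LYP-D3(BJ)/def2-SVP; at 1.0 kcal/mol or less a gap counts as too close to call; a barrier means, for both members, the height above the separated molecules.

The methoxy member comes to a barrier of 7.8 kcal/mol in the gas phase, the oxazol-2-yl member to one of 5.0 kcal/mol: the two lie 2.8 kcal/mol apart, and the oxazol-2-yl member has the lower barrier.

For the methoxy member the barrier in a conductor-like polarizable continuum model of acetonitrile is 10.1 kcal/mol, for the oxazol-2-yl member it is 7.5 kcal/mol; the oxazol-2-yl member's is the lower by 2.6 kcal/mol.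

The barriers move by +2.3 kcal/mol for the methoxy member and by +2.5 kcal/mol for the oxazol-2-yl member between the gas phase and the conductor-like model of acetonitrile: the gap (the oxazol-2-yl member's barrier less the methoxy member's) goes from -2.8 kcal/mol to -2.6 kcal/mol and so moves by 0.2 kcal/mol.

For the 343 pairs counted in this class, which 273 reactions make up, 2.4 kcal/mol is the median size of a barrier's move and 0.2 kcal/mol that of a gap's; eight of ten gaps move by 0.6 kcal/mol or less; counted over the 116 pairs whose gap is called in the gas phase: the same order in the conductor-like model of acetonitrile in 87, the other order in none, too close to call in 29; this pair is one of those counted.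

If a further pair of this class is in question, the gap in the gas phase carries over to the conductor-like model of acetonitrile as it is, within 0.6 kcal/mol in eight cases of ten; a barrier by itself moves by 2.4 kcal/mol in the median, at least twice as far as a gap (0.2 kcal/mol); how true the continuum model is lies outside these numbers.

This pair's own move of the gap, 0.2 kcal/mol, lies within the 0.6 kcal/mol that covers eight cases of ten; the oxazol-2-yl member has the lower barrier in the gas phase and in the conductor-like model of acetonitrile alike: the order holds.

How often such an estimate holds was counted on some computed cases of the class; for further cases it may hold less often.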